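Start with what sits on the reacting atoms. The first partner, `[H]/[N:3]=[C:5](/C)N`, has a double bond between C5 and N3; C5 also carries a methyl group and an amino group, and N3 carries one hydrogen. The second partner, `N[CH2:6][CH2:8][NH2:2]`, is a chain of two methylene carbons, C6 and C8, each capped by an amino group; N2 on C8 holds the hydrogen H2 that moves. The whole change is `[H]/[N:3]=[C:5](/C)N.N[CH2:6][CH2:8][NH2:2]>>C[C:5](N)([NH2:3])[CH2:6]N.[NH:2]=[CH2:8]`. Two bonds form, namely C6-C5 and H2-N3. Two bonds break, namely C6-C8 and N2-H2. In the drawings C8-N2 rises to a double bond and C5-N3 drops to a single bond. The reacting atoms make a ring of six atoms at the transition state, and the products are `CC(N)(N)CN` and `C=N`.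

From the structures alone, the forecaster reasoned that nothing in either partner is set up for this exchange. It reasoned that the carbon-carbon bond to be cut is an ordinary saturated one and that the migrating hydrogen sits on a weakly acidic amine nitrogen. The forecaster judged C5 a poor place to take on a further carbon substituent, so the cost of the climb should be that of cleaving an unactivated carbon-carbon bond with nothing to pay it back. The forecaster thought the amidine nitrogen basic and the bond from nitrogen to hydrogen soft, so H2 should be handed to N3 while C6-C8 is still only stretching. It expected a single passage with no intermediate. The forecaster argued that the carbon-carbon bond would have to be close to broken at the top, so the transition state should come late.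

Now to the computed path. On conventions, unless something else is named, an energy here is an electronic energy at B3LYP-D3(BJ)/def2-SVP in the gas phase, and a barrier is counted from the complex of the two partners, and bond orders are Wiberg bond orders in the IAO basis and charges are IAO charges. The place to look on the way up is the hydrogen between its two nitrogens, and C6 between its two carbons: 25% into the stretch of the path in which the bonds change, the electronic energy at B3LYP-D3(BJ)/def2-SVP in the gas phase stands at 55.4 kcal/mol above the complex of the two partners; C6-C5 is 2.78 Å long (bond order 0.03), H2-N3 is 1.57 Å long (0.18), C6-C8 is 2.15 Å long (0.72), N2-H2 is 1.05 Å long (0.73).

How high is the top? The calculation gives a barrier in electronic energy above the complex of the two partners at B3LYP-D3(BJ)/def2-SVP in the gas phase that comes to 77.8 kcal/mol. A single-point energy on the same geometry yields a barrier in electronic energy above the complex of the two partners at ωB97M-V/def2-TZVP//B3LYP-D3(BJ)/def2-SVP in the gas phase that comes to 88.4 kcal/mol. Against the height of the climb, the blind forecast of 56.0 kcal/mol for the barrier in electronic energy above the complex of the two partners at B3LYP-D3(BJ)/def2-SVP in the gas phase lies 21.8 kcal/mol under the calculated value.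

Where on the path does this top lie? In the calculation, the transition state comes at 45% of the stretch of the path in which the bonds change. The blind forecast that the transition state would be late holds: judged by how far the bond changes have come, the transition state is late.

What remains is how the four bonds share the journey. For the hydrogen, along the path N2-H2 and H2-N3 change together. For the new carbon-carbon bond, along the path C6-C5 lags behind C6-C8, and along the path H2-N3 changes before C6-C5. On hydrogen transfer against carbon-carbon cleavage, the blind forecast that H2-N3 would change before C6-C8 along the path has the numbers leaning against it: the bond orders at the point shown on the way up put C6-C8 slightly ahead, though not by enough on every measure for a firm call. Regarding the number of stages, the forecast that the path would run in one stage holds: the path has a single stage.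

The final look belongs to C6 and its new neighbour C5, close to the product end: 98% into the stretch of the path in which the bonds change, the electronic energy at B3LYP-D3(BJ)/def2-SVP in the gas phase stands at 49.9 kcal/mol above the complex of the two partners; C6-C5 is 1.84 Å long (bond order 0.81), H2-N3 is 1.02 Å long (0.85), C6-C8 is 2.82 Å long (0.01), N2-H2 is 1.88 Å long (0.07).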